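Which bonds between the named atoms have to be made and broken in `[O:9]=[CH2:5].[H]/N=[C:2]1\NN[C:8]1(C)[OH:6]>>[H]/N=[C:2](\NN[C:8](C)=[O:6])[CH2:5][OH:9]`? What changes in this step is this: a carbon-carbon bond forms, a hydrogen-oxygen bond forms, a carbon-carbon bond breaks, a hydrogen-oxygen bond breaks, a carbon-oxygen single bond becomes a double bond and a carbon-oxygen double bond becomes a single bond; the class of this step holds steps that start from two molecules, taken from a public data set and computed anew, that share one pattern of such changes with it. Of a structure only the changing bonds, and which of them have an atom in common, decide on membership; 10 non-hydrogen atoms is the largest member's size.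

The bonds to make are C5-C2 and O9-H6, and the bonds to break are C8-C2 and O6-H6. C5-O9 drops to a single bond, and C8-O6 rises to a double bond. One molecule is formaldehyde, with C5 as its carbon, carrying two hydrogens, and O9 as its oxygen. The other is a four-membered ring of C2, C8 and two nitrogens joined to each other, each nitrogen carrying one hydrogen. C2 is bonded to one of those nitrogens and to C8, and outside the ring it carries a doubly bonded nitrogen with its own hydrogen. C8 is bonded to the second ring nitrogen, and it carries a methyl group and the hydroxyl oxygen O6, which holds H6. At the saddle point the reacting atoms form a ring of six atoms: C2, C5, O9, H6, O6 and C8. The product is an open chain: C2 now bears a hydroxymethyl group, with the former H6 on O9, and C8 is a carbonyl carbon with O6 as its oxygen.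

Electronic energies in the gas phase, barriers from the separated molecules; both levels on geometries from B3LYP-D3(BJ)/def2-SVP. The barrier of this step: 16.7 kcal/mol at B3LYP-D3(BJ)/def2-SVP; 27.8 kcal/mol at ωB97M-V/def2-TZVP; the move, +11.1 kcal/mol. Among the 119 steps of its class computed alike the median move is +9.9 kcal/mol; between +7.4 kcal/mol and +12.7 kcal/mol lie eight of ten: this step lies inside that span. What carries over to a next step computed alike is the barrier at B3LYP-D3(BJ)/def2-SVP plus the class's median, with an allowance of 2.8 kcal/mol, as an estimate of the barrier at ωB97M-V/def2-TZVP: of the steps counted, eight of ten or more bear that out. With nothing added this step's barriers at B3LYP-D3(BJ)/def2-SVP and at ωB97M-V/def2-TZVP lie 11.1 kcal/mol apart; the class's median added gives a sum of 26.6 kcal/mol, 1.2 kcal/mol away: within the allowance. This step belongs to the 119 steps counted.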